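`COCc1ccc([C:5]#[N+:8][S-:3])cc1.Br[C:9]#[CH:2]>>COCc1ccc(-[c:5]2[n:8][s:3][cH:2][c:9]2Br)cc1`

`COCc1ccc([C:5]#[N+:8][S-:3])cc1.Cl[C:9]#[CH:2]>>COCc1ccc(-[c:5]2[n:8][s:3][cH:2][c:9]2Cl)cc1`

The two reactions drawn here belong to one class: read from left to right, each is a 1,3-dipolar cycloaddition of a nitrile sulfide to an alkyne.

One atom is swapped between the two drawings: the halogen on C9 of the alkyne, bromine in the bromo member and chlorine in the chloro member. Everything else is drawn alike. Same nitrile sulfide in both: a para-disubstituted benzene ring with a methoxymethyl group on one side and the reacting unit on the other. In that unit C5 is bonded to the ring and triple-bonded to N8, which has the formal plus charge, and N8 is bonded to S3, which has the formal minus charge. The other molecule is a terminal haloalkyne: C9 holds the halogen, C2 holds a hydrogen, and a triple bond joins C9 and C2.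

For both members, two bonds form: C5-C9 and S3-C2. No bond breaks in either drawing. C5-N8 and C9-C2, each drawn triple in the reactants, stay in place as ring bonds of the product. Note the position of the swapped halogen: it sits directly on C9, an atom that gains a bond, and it stays there.

Each product holds a five-membered isothiazole ring. Going round it: C5, N8, S3, C2, C9, then back to C5. The aryl group is on C5, the halogen on C9, the hydrogen on C2.

For either member a barrier is the height above the separated molecules; the numbers compared are barriers at B3LYP-D3(BJ)/def2-SVP in the gas phase; the geometries come from B3LYP-D3(BJ)/def2-SVP for both kinds of energy, the harmonic frequencies from the same level; at 1.0 kcal/mol or less a gap counts as too close to call; the free energies are for 298.15 K, each molecule taken as an ideal gas at 1 atm; at the saddle point the two molecules move as one: of two molecules' translation and rotation only one molecule's is left, and the free energy counts that loss where the electronic energy does not.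

In electronic energy, the bromo member has a barrier of 7.6 kcal/mol and the chloro member one of 8.5 kcal/mol; with 0.9 kcal/mol between the two, the barriers are too close to call.

The bromo member comes to a barrier of 18.0 kcal/mol in free energy, the chloro member to one of 19.2 kcal/mol: the two lie 1.2 kcal/mol apart, and the bromo member has the lower barrier.

Going from electronic energy to free energy, the barrier of the bromo member moves by +10.4 kcal/mol, that of the chloro member by +10.7 kcal/mol; with its sign, as the chloro member's barrier less the bromo member's, the gap reads +0.9 kcal/mol and then +1.2 kcal/mol: a move of 0.3 kcal/mol.

With 312 pairs of 247 reactions of this class counted, by size, the median move is 11.5 kcal/mol for a barrier and 0.4 kcal/mol for a gap, and eight gaps of ten move by 1.0 kcal/mol or less; where the gap is called in electronic energy, in 99 pairs, the order holds in free energy in 73, turns in none and is too close to call in 26; the count takes in this pair too.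

Turning to a further pair of the class, the gap in electronic energy stands for the gap in free energy, give or take 1.0 kcal/mol in eight cases of ten; a single barrier is another matter: its median move, 11.5 kcal/mol, is at least twice the gap's, 0.4 kcal/mol; how true the harmonic treatment is lies outside these numbers.

This pair's own move of the gap, 0.3 kcal/mol, lies within the 1.0 kcal/mol that covers eight cases of ten; the order of the two is too close to call in electronic energy and called in free energy, with the bromo member the lower.

How often such an estimate holds was counted on some computed cases of the class; for further cases it may hold less often.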